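On the board we have `C[C:5](=[CH2:4])[CH2:3][S@:8](C)=[N:1]S(=O)(=O)C1OCCO1>>C[C:5]([CH2:4][N:1](S(=O)(=O)C1OCCO1)[S:8]C)=[CH2:3]`. Sulfur S8 carries a methyl group and the methylene carbon C3, and it is double-bonded to N1. N1 carries a sulfonyl group. That sulfonyl group ends in a five-membered ring holding two oxygen atoms. C3 is joined to C5, which bears a methyl group and is double-bonded to the methylene end C4.

As drawn, from left to right, this step is a [2,3] rearrangement of an allyl sulfilimine to an N-allyl sulfenamide.

As drawn, C4-N1 forms and C3-S8 breaks in the same step, C5-C3 rises to a double bond, and C4-C5 and N1-S8 each drop to a single bond.

The forecaster reasoned that this should be an easy step. It thought the sulfonyl group on N1 would leave nitrogen a good nucleophilic end. It reasoned that sulfur would readily give up the allylic carbon, since that bond should be long and weak. The methyl group on C5 should stabilise partial positive character in the allyl fragment. The compact cyclic transition state should be easy to reach. For the reaction energy, the forecaster expected a downhill step. It argued that a genuine carbon-nitrogen single bond would replace a polarized dative sulfur-nitrogen link. It judged that relief of charge separation would be the main driving force.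

So how high is the climb? Unless the sentence names something else, read every energy as electronic energy at ωB97M-V/def2-TZVP on geometries from B3LYP-D3(BJ)/def2-SVP in the gas phase and every barrier as measured from the reactant at its lowest located minimum. The saddle point stands at a barrier of 21.2 kcal/mol in electronic energy above the reactant at its lowest located minimum at ωB97M-V/def2-TZVP//B3LYP-D3(BJ)/def2-SVP in the gas phase. The blind forecast of 15.0 kcal/mol for the barrier in electronic energy above the reactant at its lowest located minimum at ωB97M-V/def2-TZVP//B3LYP-D3(BJ)/def2-SVP in the gas phase was 6.2 kcal/mol too low.

Now we walk through the kinds of energy. Zero-point energy is the vibrational energy that a molecule keeps even in its lowest vibrational state. With that term we reach a barrier of 20.4 kcal/mol in electronic energy with zero-point energy above the reactant at its lowest located minimum at ωB97M-V/def2-TZVP//B3LYP-D3(BJ)/def2-SVP in the gas phase. Enthalpy comes next, with a barrier of 20.2 kcal/mol in enthalpy above the reactant at its lowest located minimum at ωB97M-V/def2-TZVP//B3LYP-D3(BJ)/def2-SVP in the gas phase. Free energy brings us to a barrier of 21.0 kcal/mol in free energy (harmonic, 1 M) above the reactant at its lowest located minimum at ωB97M-V/def2-TZVP//B3LYP-D3(BJ)/def2-SVP in the gas phase. Treating the low modes after Grimme gives a barrier of 20.6 kcal/mol in free energy (low modes after Grimme, 1 M) above the reactant at its lowest located minimum at ωB97M-V/def2-TZVP//B3LYP-D3(BJ)/def2-SVP in the gas phase.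

Now we hold the structures still and vary the method. On the geometries optimised at B3LYP-D3(BJ)/def2-SVP, the saddle point's and those of the minima on both sides, the barrier in electronic energy above the reactant at its lowest located minimum in the gas phase comes to 9.0 kcal/mol at B3LYP-D3(BJ)/def2-SVP, 10.8 kcal/mol at B3LYP/6-31G(d), 9.7 kcal/mol at B3LYP-D3(BJ)/6-31G(d), 16.3 kcal/mol at ωB97X-D/6-311+G(d,p) and 21.2 kcal/mol at ωB97M-V/def2-TZVP.

Last come the continuum media, one solvent at a time. The barrier, counted from the reactant at its lowest located minimum, rises by 3.7 kcal/mol on the way from the gas phase into the SMD (solvation model based on density) continuum model of acetonitrile, at B3LYP-D3(BJ)/def2-SVP, in electronic energy. For the second solvent, the barrier, counted from the reactant at its lowest located minimum, rises by 1.4 kcal/mol on the way from the gas phase into the SMD (solvation model based on density) continuum model of toluene, at B3LYP-D3(BJ)/def2-SVP, in electronic energy.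

Where does the step lead? The path ends with a reaction energy of -13.7 kcal/mol in electronic energy between the minima at the two ends of the path at ωB97M-V/def2-TZVP//B3LYP-D3(BJ)/def2-SVP in the gas phase. We also have a reaction energy of -16.3 kcal/mol in electronic energy between the reactant and the product, each at its lowest located minimum at ωB97M-V/def2-TZVP//B3LYP-D3(BJ)/def2-SVP in the gas phase. The blind forecast of -26.0 kcal/mol for the reaction energy in electronic energy between the reactant and the product, each at its lowest located minimum at ωB97M-V/def2-TZVP//B3LYP-D3(BJ)/def2-SVP in the gas phase was 9.7 kcal/mol too low.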